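`C[C:2]1=[CH:3][CH:5]=[CH:4]C1.C[CH:8]=[O:6]>>C[C@@:2]12C[C@@H:4]([CH:5]=[CH:3]1)[C@H:8](C)[O:6]2`

`N#C[C:2]1=[CH:3][CH:5]=[CH:4]C1.C[CH:8]=[O:6]>>C[C@@H:8]1[C@@H:4]2C[C@@:2](C#N)([CH:3]=[CH:5]2)[O:6]1`

As drawn, from left to right, either reaction is a hetero-Diels-Alder reaction of a diene with a heterodienophile.

The methyl member carries a methyl group on C2 of the five-membered carbon ring, and the cyano member carries a cyano group on that same atom; that is the one change between them. Each ring is a substituted cyclopentadiene, with double bonds C3-C2 and C4-C5 joined through the single bond C5-C3, and a methylene carbon closing the ring between C2 and C4. The partner in both members is acetaldehyde, whose carbonyl carbon C8 is double-bonded to O6 and carries a methyl group. C4-C8 forms, a new carbon-carbon bond, and C2-O6 forms, a new carbon-oxygen bond. No bond breaks outright. C3-C2 drops to a single bond, C4-C5 drops to a single bond, C8-O6 drops to a single bond, and C5-C3 rises to a double bond. The changed group stands directly on a reacting atom: C2 takes the new bond to O6. Each product is a bridged bicyclic ether, with a new six-membered ring of C2, C3, C5, C4, C8 and O6, spanned by the methylene carbon between C2 and C4. C2 holds the methyl or cyano group beside the ring oxygen, and C8 holds the methyl group from acetaldehyde.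

The zero of both barriers is the separated molecules; one set of geometries, from B3LYP-D3(BJ)/def2-SVP, serves both levels; which barrier is the lower is said only for gaps over 1.0 kcal/mol; electronic energy and the gas phase apply to every barrier here. The methyl member comes to a barrier of 20.4 kcal/mol at M06-2X/def2-TZVP, the cyano member to one of 27.4 kcal/mol; between the two lies a gap of 7.0 kcal/mol, the methyl member being the lower. The barriers at ωB97M-V/def2-TZVP are 19.5 kcal/mol for the methyl member and 26.3 kcal/mol for the cyano member; the gap is 6.8 kcal/mol, and the lower barrier is the methyl member's. With the change of level the methyl member's barrier moves by -0.9 kcal/mol and the cyano member's by -1.1 kcal/mol; with its sign, as the cyano member's barrier less the methyl member's, the gap reads +7.0 kcal/mol and then +6.8 kcal/mol: a move of 0.2 kcal/mol. Among 527 counted pairs that 530 reactions of the class form, 0.5 kcal/mol is the median size of a barrier's move and 0.2 kcal/mol that of a gap's; eight of ten gaps move by 0.4 kcal/mol or less; 379 of the pairs have a gap that is called at M06-2X/def2-TZVP: at ωB97M-V/def2-TZVP the order is kept in 361 of these, turned round in none and too close to call in 18; this pair is one of those counted. When a further pair of the class is taken up, take the gap at M06-2X/def2-TZVP as the estimate of the gap at ωB97M-V/def2-TZVP, usually to within 0.4 kcal/mol; a barrier by itself moves by 0.5 kcal/mol in the median, at least twice as far as a gap (0.2 kcal/mol); these numbers leave aside how near either level comes to the truth. Worked on this pair: a move of 0.2 kcal/mol, within the allowance of 0.4 kcal/mol; and the order stands: the lower barrier is the methyl member's at M06-2X/def2-TZVP and at ωB97M-V/def2-TZVP.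

How often such an estimate holds was counted on some computed cases of the class; for further cases it may hold less often.

Each member's transition state is the exo one; the endo paths are not compared here.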